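What stands at the atoms that react? The step as drawn is `C/[N+:1]([CH2-:4])=[CH:6]/C#N.C[C:2](C#N)=[CH2:3]>>C[N:1]1[CH2:4][CH2:3][C@@:2](C)(C#N)[C@@H:6]1C#N`.

Which groups does the first partner bring? In `C/[N+:1]([CH2-:4])=[CH:6]/C#N` the central atom is N1, which carries a formal positive charge and a methyl group. N1 is bonded to C4, a methylene end with a formal negative charge. N1 is double-bonded to C6, and C6 bears one hydrogen and a cyano group. The methyl group on N1 therefore stands next to both C4 and C6.

Which groups does the second partner bring? In `C[C:2](C#N)=[CH2:3]` C2 is double-bonded to C3. C2 bears a methyl group and a cyano group, and C3 is a methylene end with two hydrogens and no other group. Read side by side, the two structures pair a carbon with a cyano group on each of C6 and C2, and a methylene carbon on each of C4 and C3.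

As drawn, from left to right, this step is a 1,3-dipolar cycloaddition of an azomethine ylide to an alkene.

Which bonds change in this step? Two new bonds form. C6-C2 forms between the two carbons that bear cyano groups. C4-C3 forms between the two methylene ends. C2-C3 drops to a single bond, and so does N1-C6. No bond breaks as drawn, and both partners stay whole in the one structure that results.

What does the product look like? In `C[N:1]1[CH2:4][CH2:3][C@@:2](C)(C#N)[C@@H:6]1C#N` a ring of five atoms closes, running through N1, C4, C3, C2 and C6. N1 still bears its methyl group and carries no formal charge. C4 and C3 are now neighbouring methylene groups of the ring. C2 has four carbon neighbours: C3, C6, its methyl carbon and its cyano carbon. C6 is bonded to N1 and C2 and still bears its hydrogen and its cyano group. C2 and C6 are both drawn with a defined configuration, and the path here runs through the endo transition state.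

How far have C6-C2 and C4-C3 come at the saddle point of this step?

A bond's progress is the share made of its change in Wiberg bond order from end to end of the path; the energies, electronic, in the gas phase, at B3LYP-D3(BJ)/def2-SVP, count from the complex of the two partners. The barrier comes to 4.7 kcal/mol, the reaction energy to -38.1 kcal/mol. At the saddle point C6-C2 measures 2.73 Å (bond order 0.16) and C4-C3 measures 2.24 Å (bond order 0.35). At the saddle point the two forming bonds have come 25% of their way on the mean; its class, 258 steps computed alike, has a median of 27%, with eight of ten from 20% to 30%: this step lies inside that span. Up to a reaction energy of -43.0 kcal/mol, their median, these steps make up the more downhill half, with saddle points at a median of 26%; the other half at 27%: within a point of each other: in this class the two halves do not part; this step is of the less downhill half. Taken class by class, 87 classes computed alike: the classes' saddle points lie at a median of 27% in the third with the most downhill median reaction energies (-107.9 kcal/mol to -31.5 kcal/mol), 39% in the middle third, 51% in the third at the uphill end (-9.5 kcal/mol to +39.7 kcal/mol); this step's class, at -43.0 kcal/mol, belongs to the first third; for related steps textbooks know this direction, the more downhill the earlier the saddle point, as the Hammond postulate. In this step's class the bonds have come within 7 points of the class's median in eight of ten or more of the steps: so much to allow for on a next step of the class. For steps of this kind the more reliable ωB97M-V/def2-TZVP puts the reaction energy about 9 kcal/mol lower than B3LYP-D3(BJ)/def2-SVP does, which would make it about -47 kcal/mol for this step. At ωB97M-V/def2-TZVP the median reaction energy for this step's class would be about -52 kcal/mol in place of -43.0 kcal/mol.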